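`Fc1cc(F)cc(C2([S@@H+:5][SiH2-:9])CC2)c1`

S5 holds three partners: the hydrogen H5, the silicon Si9, and a carbon of a three-membered ring. That ring carbon also bears a phenyl ring with two fluorine atoms. S5 carries a formal positive charge. Si9 carries a formal negative charge and two other hydrogens. The step as drawn is `Fc1cc(F)cc(C2([S@@H+:5][SiH2-:9])CC2)c1>>Fc1cc(F)cc(C2([S:5][SiH3:9])CC2)c1`.

The step drawn here, read from left to right, is a shift of a hydrogen from sulfur to silicon in the Lewis adduct of a silylene with a single thiol molecule, the second half of the insertion into the S-H bond, computed in the gas phase.

What must change? S5-H5 breaks and Si9-H5 forms, and both formal charges are gone in the product. The carbon framework and the two fluorine atoms stand the same on both sides.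

How high is the saddle point of this shift, and what does that number count? Unless the sentence names something else, read every energy as electronic energy at ωB97M-V/def2-TZVP on geometries from B3LYP-D3(BJ)/def2-SVP in the gas phase and every barrier as measured from the reactant at its lowest located minimum. For the bare electronic energy, the calculation gives a 19.2 kcal/mol barrier at ωB97M-V/def2-TZVP//B3LYP-D3(BJ)/def2-SVP in the gas phase, in electronic energy, above the reactant at its lowest located minimum.

What happens to that figure when the kind of energy changes on the same structures? The first addition is zero-point energy, and the step then shows a 16.8 kcal/mol barrier at ωB97M-V/def2-TZVP//B3LYP-D3(BJ)/def2-SVP in the gas phase, in electronic energy with zero-point energy, above the reactant at its lowest located minimum. The enthalpy of activation is the difference in enthalpy between the saddle point and the reactant, which is the electronic energy difference with zero-point and thermal energy included. Here the computed value is a 16.7 kcal/mol barrier at ωB97M-V/def2-TZVP//B3LYP-D3(BJ)/def2-SVP in the gas phase, in enthalpy, above the reactant at its lowest located minimum. Next comes a 16.2 kcal/mol barrier at ωB97M-V/def2-TZVP//B3LYP-D3(BJ)/def2-SVP in the gas phase, in free energy (harmonic, 1 atm), above the reactant at its lowest located minimum. A separate treatment of the low modes brings a 16.6 kcal/mol barrier at ωB97M-V/def2-TZVP//B3LYP-D3(BJ)/def2-SVP in the gas phase, in free energy (low modes after Grimme, 1 atm), above the reactant at its lowest located minimum. The standard state comes last, with a 16.2 kcal/mol barrier at ωB97M-V/def2-TZVP//B3LYP-D3(BJ)/def2-SVP in the gas phase, in free energy (harmonic, 1 M), above the reactant at its lowest located minimum. The low-mode treatment in that standard state gives a 16.6 kcal/mol barrier at ωB97M-V/def2-TZVP//B3LYP-D3(BJ)/def2-SVP in the gas phase, in free energy (low modes after Grimme, 1 M), above the reactant at its lowest located minimum.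

How far does the number move when the structures stay fixed and only the method changes? Level after level on the same structures (the saddle point and the minima on both sides, from B3LYP-D3(BJ)/def2-SVP), the barrier in electronic energy above the reactant at its lowest located minimum in the gas phase reads 15.2 kcal/mol at B3LYP-D3(BJ)/def2-SVP, 17.5 kcal/mol at B3LYP-D3(BJ)/6-31G(d), 17.3 kcal/mol at ωB97X-D/6-311+G(d,p) and 19.2 kcal/mol at ωB97M-V/def2-TZVP. Taking the methods one at a time, with B3LYP-D3(BJ)/def2-SVP as the reference, B3LYP-D3(BJ)/6-31G(d)//B3LYP-D3(BJ)/def2-SVP gives a barrier, counted from the reactant at its lowest located minimum, that is 2.3 kcal/mol higher, in electronic energy in the gas phase. Likewise, with B3LYP-D3(BJ)/def2-SVP as the reference, ωB97X-D/6-311+G(d,p)//B3LYP-D3(BJ)/def2-SVP gives a barrier, counted from the reactant at its lowest located minimum, that is 2.1 kcal/mol higher, in electronic energy in the gas phase.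

What does a surrounding continuum do to the saddle point? Two media stand beside the gas phase, each with two models. Going from the gas phase to a conductor-like polarizable continuum model of toluene at B3LYP-D3(BJ)/def2-SVP, in electronic energy, raises the barrier, counted from the reactant at its lowest located minimum, by 2.1 kcal/mol. In the second model of that medium, going from the gas phase to the SMD (solvation model based on density) continuum model of toluene at B3LYP-D3(BJ)/def2-SVP, in electronic energy, raises the barrier, counted from the reactant at its lowest located minimum, by 1.5 kcal/mol. For the other medium, going from the gas phase to a conductor-like polarizable continuum model of acetonitrile at B3LYP-D3(BJ)/def2-SVP, in electronic energy, raises the barrier, counted from the reactant at its lowest located minimum, by 4.0 kcal/mol. Its second model completes the set: going from the gas phase to the SMD (solvation model based on density) continuum model of acetonitrile at B3LYP-D3(BJ)/def2-SVP, in electronic energy, raises the barrier, counted from the reactant at its lowest located minimum, by 3.6 kcal/mol.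

Where does the step lead? The hydrogen H5 ends on Si9, in a neutral product.

The step delivers a reaction energy of -47.0 kcal/mol at B3LYP-D3(BJ)/def2-SVP in the gas phase, in electronic energy, between the minima at the two ends of the path.

The path shows a reaction energy of -48.3 kcal/mol at ωB97M-V/def2-TZVP//B3LYP-D3(BJ)/def2-SVP in the gas phase, in electronic energy, between the minima at the two ends of the path.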